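In `C[N:4]1[C:6](=[O:5])[C:2](=[O:3])[CH:9]=[C:8]1c1cccc(C#N)c1>>C/[N:4]=[C:8](\c1cccc(C#N)c1)[CH:9]=[C:2]=[O:3].[C-:6]#[O+:5]`, a methyl group sits on the ring nitrogen N4, and a phenyl group with a cyano group in the meta position sits on C8. The step drawn here, read from left to right, is a loss of carbon monoxide from a pyrrole-2,3-dione to an imidoylketene. The reactant has a five-membered ring made of N4, C6, C2, C9 and C8. N4 is bonded to C6, to C8 and to the methyl carbon. C6 is an amide carbonyl carbon with O5 as its oxygen, and it stands between N4 and C2. C2 is a ketone carbon with O3 as its oxygen, and it links C6 to C9, so the two carbonyl groups are neighbours in the ring. C9 bears the one hydrogen on the ring and is doubly bonded to C8. C8 carries the aryl group, N4 and C9. The cyano group lies on the aryl ring, away from the reacting atoms, and is drawn unchanged on both sides. Two bonds break, N4-C6 and C6-C2, and these are the two ring bonds at C6. C6 and O5 end up as the separate molecule `[C-:6]#[O+:5]`, in which C6-O5 rises to a triple bond. In the remaining chain, N4-C8 rises to a double bond, C9-C8 drops to a single bond, and C2-C9 rises to a double bond. The organic product `C/[N:4]=[C:8](/[CH:9]=[C:2]=[O:3])c1cccc(C#N)c1` is open-chain: what is new in it is an imine at N4 and C8, with the methyl group on N4 and the aryl group on C8, joined through C9 to a ketene unit at C9, C2 and O3.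

On geometries from B3LYP-D3(BJ)/def2-SVP throughout: electronic energies in the gas phase, with barriers from the reactant at its lowest located minimum. At M06-2X/def2-TZVP this step's barrier is 42.7 kcal/mol, at ωB97M-V/def2-TZVP 42.8 kcal/mol: a move by +0.1 kcal/mol. That move has a median of +0.1 kcal/mol in its class (176 steps computed alike) and runs from -0.3 kcal/mol to +0.5 kcal/mol in eight of ten: this step lies inside that span. The class's median move, +0.1 kcal/mol, is small: what counts on a next step of this class computed alike is the allowance: the barrier at M06-2X/def2-TZVP with the median added came within 0.4 kcal/mol of the barrier at ωB97M-V/def2-TZVP in eight of ten or more of these steps. On this step itself 42.7 kcal/mol with the median added gives 42.8 kcal/mol, 0.0 kcal/mol from the 42.8 kcal/mol at ωB97M-V/def2-TZVP: within that allowance; without the median added the miss is 0.1 kcal/mol; this step is one of the 176 steps counted.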